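For the step `C1C[C:2](=[CH2:7])[C:5]1=[CH2:8].CC[C:1](C)=[S:9]>>CC[C@@:1]1(C)[CH2:8][C:5]2=[C:2](CC2)[CH2:7][S:9]1`, which bonds have to be made and broken, and how high is its barrier? The step drawn here, read from left to right, is a hetero-Diels-Alder reaction of a diene with a thiocarbonyl compound. Two bonds have to form, C8-C1 and C7-S9; the double bonds C1-S9, C8-C5 and C2-C7 each drop to a single bond, and C5-C2 rises to a double bond. The diene is `[CH2:8]=[C:5]1CC[C:2]1=[CH2:7]`, a four-membered carbon ring in which the neighbouring ring atoms C2 and C5 each carry an exocyclic double bond, C2 to C7 and C5 to C8. C7 and C8 are terminal methylene groups, alike as drawn. The partner is `CC[C:1](C)=[S:9]`, whose C1 carries a methyl group and an ethyl group besides its double bond to the sulfur atom S9. The reacting atoms form a ring of six atoms at the saddle point, in the exo arrangement, with the ethyl group as the reference group. The product `CC[C@@:1]1(C)[CH2:8][C:5]2=[C:2](CC2)[CH2:7][S:9]1` holds a new six-membered ring of C1, C8, C5, C2, C7 and S9, fused at C5-C2 to the four-membered ring. In it C1 is a stereocentre bearing the methyl group, the ethyl group, C8 and S9, and S9 bears C1 and C7. Harmonic frequencies, geometries and energies all come from B3LYP-D3(BJ)/def2-SVP; ideal gases, 1 atm each, 298.15 K; both barriers are heights above the separated molecules; throughout this class two molecules meet at the saddle point. A free energy of activation holds more than the electronic barrier: the changes in zero-point energy and thermal enthalpy, and the entropy change times minus the temperature. +15.2 kcal/mol: that is the correction of this step, whose barrier is 6.3 kcal/mol in electronic energy and 21.5 kcal/mol in free energy. The entropy term alone comes to +14.2 kcal/mol: at the saddle point two molecules move as one unit, and free motion has turned into vibration. Over 148 counted steps of the class: a median correction of +14.7 kcal/mol, +13.8 kcal/mol to +15.8 kcal/mol for four in five; this step's correction lies inside that range. With only the electronic barrier of a further step in hand: add 14.7 kcal/mol, keep 1.1 kcal/mol as margin; at least four of five counted steps lay inside. Here: 6.3 kcal/mol plus 14.7 kcal/mol makes 21.0 kcal/mol, against 21.5 kcal/mol computed: 0.5 kcal/mol apart, inside the margin.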